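`COB(OC)[C:11]1=[CH:8][C@H:6]2[O:5][C:7](=O)[C@:9]1(C(F)(F)F)[CH:4]=[CH:3]2>>O=[C:7]=[O:5].COB(OC)[c:11]1[c:9](C(F)(F)F)[cH:4][cH:3][cH:6][cH:8]1`

`COB(OC)[C:11]1=[CH:8][C@H:6]2[O:5][C:7](=O)[C@:9]1(F)[CH:4]=[CH:3]2>>O=[C:7]=[O:5].COB(OC)[c:11]1[c:9](F)[cH:4][cH:3][cH:6][cH:8]1`

Taken from left to right as drawn, each of the two reactions is a retro-Diels-Alder loss of carbon dioxide from the bicyclic adduct of a 2-pyrone and an alkyne.

Same in the trifluoromethyl member and the fluoro member: the dimethoxyboryl group on C11, the bicyclic skeleton on the left, carbon dioxide on the right. Left-hand side of each member: one molecule, with C6 and C9 as bridgeheads joined by three two-atom bridges. These are O5 and C7, with a carbonyl oxygen on C7; C3 and C4, double-bonded to each other; and C8 and C11, also double-bonded to each other. Right-hand side of each member: two molecules. One is carbon dioxide, made of C7, O5 and the carbonyl oxygen. The other is a benzene ring of C9, C4, C3, C6, C8 and C11.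

Bonds, told once for both members: C9-C7 breaks and C6-O5 breaks. O5-C7 rises to a double bond, so C7 ends up with two double bonds to oxygen. C9-C4, C9-C11, C3-C6 and C6-C8, single on the left, gain double-bond character in the benzene ring. C4-C3 and C11-C8, double on the left, are ring bonds of the benzene ring on the right.

The one change: the trifluoromethyl member has a trifluoromethyl group on C9, and the fluoro member has a fluorine atom there. On the left, that group stands directly on a bridgehead, an atom whose bond to C7 breaks. On the right, it stands on the ring carbon C9, next to C11 with its boron and across the ring from C6.

Reaction energies are ranked with their signs, the more negative being the lower, and not ranked at 1.0 kcal/mol or less apart; the four numbers rest on the structures optimised at B3LYP-D3(BJ)/def2-SVP; both reaction energies are defined alike: the difference between the separate, relaxed molecules of the two sides, with the left-hand side subtracted; what is compared throughout is the electronic reaction energy in the gas phase.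

For the reaction energy at B3LYP-D3(BJ)/def2-SVP the calculation returns -48.1 kcal/mol for the trifluoromethyl member and -49.4 kcal/mol for the fluoro member: the fluoro member is lower in reaction energy by 1.3 kcal/mol.

At B3LYP-D3(BJ)/def2-TZVP, -54.5 kcal/mol is computed as the reaction energy of the trifluoromethyl member, -55.0 kcal/mol as that of the fluoro member; with a difference of 0.5 kcal/mol no lower member is named.

The fluoro member's reaction energy less the trifluoromethyl member's equals the energy of an exchange on paper, in which the fluoro member's reaction runs forwards and the trifluoromethyl member's backwards.

The shifts from B3LYP-D3(BJ)/def2-SVP to B3LYP-D3(BJ)/def2-TZVP are -6.4 kcal/mol (the trifluoromethyl member) and -5.6 kcal/mol (the fluoro member); that takes the difference from -1.3 kcal/mol to -0.5 kcal/mol: a change of 0.8 kcal/mol.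

The count for this class covers 329 pairs built from 247 reactions: this change of level shifts a reaction energy by 5.4 kcal/mol and the difference within a pair by 0.3 kcal/mol, median sizes; in eight pairs out of ten the difference changes by at most 0.5 kcal/mol; a lower member is named at B3LYP-D3(BJ)/def2-SVP in 250 pairs; at B3LYP-D3(BJ)/def2-TZVP that member stays lower in 231, gives way in none, and the call is too close in 19; this pair was itself counted for the class.

Given a further pair from this class, the difference at B3LYP-D3(BJ)/def2-SVP serves as the estimate at B3LYP-D3(BJ)/def2-TZVP, to within 0.5 kcal/mol eight times out of ten; in 231 of the 250 ranked pairs the lower member stays the same; for a single reaction energy the median shift is 5.4 kcal/mol: at least twice a difference's 0.3 kcal/mol; the 0.5 kcal/mol reflects how the differences scatter, not how accurate either level is.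

This pair: a change of 0.8 kcal/mol in the difference, outside the 0.5 kcal/mol that covers eight pairs in ten; at B3LYP-D3(BJ)/def2-SVP the lower reaction energy belongs to the fluoro member; at B3LYP-D3(BJ)/def2-TZVP the call is too close.

How often such an estimate holds was counted on some computed cases of the class; for further cases it may hold less often.

B3LYP-D3(BJ)/def2-TZVP puts the reaction energies too low: on the same geometries ωB97M-V/def2-TZVP gives -44.3 kcal/mol for the trifluoromethyl member and -45.8 kcal/mol for the fluoro member. By those values the fluoro member has the lower reaction energy.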